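`c1ccc([N-:1][N+:7]#[CH:2])cc1.CS(=O)(=O)[C:4]#[N:6]>>CS(=O)(=O)[c:4]1[n:1](-c2ccccc2)[n:7][cH:2][n:6]1`

`Cl[C:2]#[N+:7][N-:1]c1ccccc1.CS(=O)(=O)[C:4]#[N:6]>>CS(=O)(=O)[c:4]1[n:1](-c2ccccc2)[n:7][c:2](Cl)[n:6]1`

The two reactions shown share their class: either one, taken from left to right as drawn, is a 1,3-dipolar cycloaddition of a nitrile imine to a cyano group.

Common to both: the partner on the left-hand side is the same molecule, a cyano group whose carbon C4 carries a methylsulfonyl group, with N6 as the cyano nitrogen. Also common is the chain of the other left-hand molecule: N1, with a phenyl group and a formal minus charge, is bonded to N7, with a formal plus charge, and N7 is triple-bonded to C2. On the right-hand side each member has one molecule, a ring of five atoms running N1, N7, C2, N6, C4 and closing back on N1. Two bonds form, alike in both members: C2-N6 and N1-C4. No pair of atoms bonded on the left-hand side is unbonded on the right-hand side. What is gone is multiplicity: C2-N7 and N6-C4, both triple on the left-hand side, are double in a drawing of the ring with localised bonds, and the two formal charges have disappeared. The one changed group is on C2: the hydrogen member has a hydrogen there, the chloro member a chlorine. On the left-hand side it is bonded to C2 as the carbon end of the chain; on the right-hand side it is bonded to C2 as a ring carbon between N7 and N6. On both sides it sits directly on an atom whose bonds change.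

Right-hand side less left-hand side, taken between the separate, relaxed molecules of the two sides: that is either member's reaction energy; reactants and products keep the structures optimised at B3LYP-D3(BJ)/def2-SVP, at whichever level their energy is computed; lower means further towards the negative; at 1.0 kcal/mol or less apart, two reaction energies are too close to call; only the level changes; the reaction energies stay electronic and in the gas phase.

At B3LYP-D3(BJ)/def2-SVP, -91.9 kcal/mol is computed as the reaction energy of the hydrogen member, -95.4 kcal/mol as that of the chloro member: a difference of 3.5 kcal/mol, and the chloro member lies lower.

At ωB97M-V/def2-TZVP the hydrogen member shows a reaction energy of -91.3 kcal/mol, the chloro member one of -96.1 kcal/mol, so that the chloro member lies 4.8 kcal/mol lower.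

On paper, the chloro member's reaction forwards and the hydrogen member's backwards add up to an exchange, whose energy is the chloro member's reaction energy less the hydrogen member's.

On going from B3LYP-D3(BJ)/def2-SVP to ωB97M-V/def2-TZVP the reaction energy of the hydrogen member shifts by +0.6 kcal/mol, the one of the chloro member by -0.7 kcal/mol: the difference goes from -3.5 kcal/mol to -4.8 kcal/mol, a change of 1.3 kcal/mol.

For this class the count runs over 30 pairs, which draw on 34 reactions: by size, reaction energies shift by 2.0 kcal/mol in the median and differences change by 0.6 kcal/mol; eight in ten differences change by no more than 1.1 kcal/mol; ranking is possible at B3LYP-D3(BJ)/def2-SVP for 20 pairs: at ωB97M-V/def2-TZVP the ranking comes out the same in 20, opposite in none, too close to call in none; this pair was itself counted.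

On a further pair from this class, carry the difference at B3LYP-D3(BJ)/def2-SVP over unchanged; eight times out of ten the difference at ωB97M-V/def2-TZVP lies within 1.1 kcal/mol of that; the lower member stays the lower in 20 of 20 pairs that can be ranked; the 0.6 kcal/mol of a difference compares with 2.0 kcal/mol for a reaction energy on its own: at least double; the counts compare one setting with the other and give no verdict on either level.

In this pair the difference changes by 1.3 kcal/mol, outside the rule's 1.1 kcal/mol; the ranking is the same both times: the chloro member lies lower at B3LYP-D3(BJ)/def2-SVP and at ωB97M-V/def2-TZVP.

How often such an estimate holds was counted on some computed cases of the class; for further cases it may hold less often.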